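Student: How high is the barrier when the ethyl group of this molecule passes from nitrogen to oxygen, and what margin belongs on a further step of the same sort?

Tutor: Start from the drawing, `[H]/N=C(/N)[N+:4](N)([O-:7])[CH2:8]C>>[H]/N=C(/N)[N:4](N)[O:7][CH2:8]C`. What changes in this step is this: a carbon-oxygen bond forms and a carbon-nitrogen bond breaks; the class of this step holds steps that start from one molecule, taken from a public data set and computed anew, that share one pattern of such changes with it. Membership goes by the changing bonds and by which of them share an atom, not by what else the molecule bears; the largest member has 10 non-hydrogen atoms.

The reactant is a single neutral molecule that carries two formal charges. N4 bears four groups: the ethyl group through C8, an amino group, the oxygen O7, and a carbon that carries an imino nitrogen and a second amino group. N4 has the formal positive charge. O7 is bonded to N4 alone and has the formal negative charge. C8 is the methylene carbon of the ethyl group, and it bears two hydrogens, a methyl group and N4. C8 and O7 are both bonded to N4, which stands between them in the drawing. In this step C8-N4 breaks and C8-O7 forms. The product, `[H]/N=C(/N)[N:4](N)[O:7][CH2:8]C`, has an ethoxy group on N4: O7 now bears N4 and C8 and is neutral as drawn, C8 bears O7 in the place of N4, and N4 is a neutral nitrogen with three groups.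

Measured from the minimum at the reactant end of the path, the two barriers share one level, B3LYP-D3(BJ)/def2-SVP, which also gave geometries and harmonic frequencies; the gas counts as ideal, 1 atm, 298.15 K; in this class one molecule passes through the saddle point. A free energy of activation holds more than the electronic barrier: the changes in zero-point energy and thermal enthalpy, and the entropy change times minus the temperature. A correction of -2.8 kcal/mol leads from this step's barrier of 58.5 kcal/mol in electronic energy to 55.7 kcal/mol in free energy. By itself the entropy term is -1.0 kcal/mol: on one molecule's way to the saddle point, translation and nearly all rotation stay as they were. 137 steps of the class are counted: their median correction is -2.3 kcal/mol, and four of five run from -3.4 kcal/mol to -0.6 kcal/mol; this step's correction lies inside that range. To estimate a further step of this class, take 2.3 kcal/mol off its electronic barrier and expect to be within 1.7 kcal/mol, as for at least four in five counted steps. Here: 56.2 kcal/mol with the median correction, 55.7 kcal/mol by the calculation: 0.5 kcal/mol apart, inside the margin.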